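Three drawn bonds are at stake in `C1CC1[CH2:4][C:6](=[O:2])[N-:7][Br:8]>>C1CC1[CH2:4][N:7]=[C:6]=[O:2].[Br-:8]`: C4-N7 has to form, while C4-C6 and N7-Br8 have to break. As drawn, from left to right, this step is a Hofmann rearrangement of an N-haloamide anion to an isocyanate and a halide ion. On the left, N7 carries the formal negative charge and is bonded to Br8 and to C6. C6 bears O2, which is drawn doubly bonded to it on both sides of the arrow. C4 is the methylene carbon joining C6 to the ring. That ring has three carbon atoms and is drawn alike on both sides. On the right, C4 stands on N7, C6 sits between N7 and O2, and Br8 appears as a free halide ion. C4 thus moves from C6 to N7 in the drawing, and C6-N7 rises to a double bond. So N7 loses one partner, Br8, and gains another, C4.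

What the structures leave open is how the three changes are spaced along the path, and how much energy the passage takes. To follow that, the level is B3LYP-D3(BJ)/ma-def2-SVP (with p functions on hydrogen) in a conductor-like polarizable continuum model of water and the energies are given in electronic energy, unless something else is named; a barrier is counted from the minimum at the reactant end of the path; the geometries were optimised in that medium too. Throughout, by bond order is meant the Wiberg bond order in the IAO basis.

Where does the transition state lie? The transition state comes at 41% of the stretch of the path in which the bonds change. How far have the bond changes come there? Judged by how far the bond changes have come at the transition state, 44% on average (under 40% early, over 60% late), the transition state is central; the per cent of the stretch says where it lies on the way, which is another measure. How high is the transition state above the reactant? The path has to pass a barrier of 14.2 kcal/mol in electronic energy above the minimum at the reactant end of the path at B3LYP-D3(BJ)/ma-def2-SVP (with p functions on hydrogen) in a conductor-like polarizable continuum model of water. Beside it stands a barrier of 17.7 kcal/mol in electronic energy above the minimum at the reactant end of the path at ωB97M-V/def2-TZVP//B3LYP-D3(BJ)/ma-def2-SVP (with p functions on hydrogen) in a conductor-like polarizable continuum model of water.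

Do the bonds at N7 and C4 change together or one after the other? Along the path C4-N7 lags behind N7-Br8. And how do N7-Br8 and C4-C6 stand at that point? At the transition state, N7-Br8 is further along than C4-C6. Where does each of the three drawn bonds reach its halfway mark? N7-Br8 is half changed at 33% of the stretch of the path in which the bonds change, C4-C6 is half changed at 46% of that stretch and C4-N7 is half changed at 59% of that stretch.

Attention goes to N7-Br8 and to both bonds at C4. At 49% of the stretch of the path in which the bonds change the electronic energy at B3LYP-D3(BJ)/ma-def2-SVP (with p functions on hydrogen) in a conductor-like polarizable continuum model of water is 12.7 kcal/mol above the minimum at the reactant end of the path, with C4-N7 at 2.04 Å (bond order 0.36), C4-C6 at 1.83 Å (0.42), N7-Br8 at 2.69 Å (0.15). C4-N7 is the bond to look at further on the way. At 97% of that stretch the energy is -23.6 kcal/mol, with C4-N7 at 1.52 Å (bond order 0.87), C4-C6 at 2.15 Å (0.05), N7-Br8 at 3.18 Å (0.01).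

The point at 97% of that stretch is not the path's end: its energy stands 19.7 kcal/mol above the minimum at the product end of the path. For the whole step the calculation finds a reaction energy in electronic energy between the minima at the two ends of the path at B3LYP-D3(BJ)/ma-def2-SVP (with p functions on hydrogen) in a conductor-like polarizable continuum model of water that comes to -43.3 kcal/mol.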